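`CC(C)(C)C[C:1]1([Cl:6])[N:3]=[N:9]1>>CC(C)(C)C[C:1][Cl:6].[N:3]#[N:9]`

`FC(F)(F)C[C:1]1([Cl:6])[N:3]=[N:9]1>>FC(F)(F)C[C:1][Cl:6].[N:3]#[N:9]`

Taken from left to right as drawn, the one reaction is a loss of dinitrogen from a diazirine to a carbene and so is the other.

The tert-butyl member and the trifluoromethyl member share one reacting core. On the left-hand side of each stands a single molecule, a three-membered diazirine ring whose one ring carbon bears a chlorine atom and a substituted methylene group. On the right-hand side of each stand two molecules: the carbene, in which C1 carries Cl6 and that methylene group, and dinitrogen, made up of N3 and N9. In both reactions C1-N3 and C1-N9 break, and the ring is gone. N3-N9, drawn double on the left-hand side, is drawn triple on the right-hand side. The one group that is changed is the tert-butyl group of the tert-butyl member, which is the trifluoromethyl group in the trifluoromethyl member. On both sides of each reaction it stands on the methylene carbon attached to C1, with that methylene carbon between it and C1.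

Right-hand side less left-hand side, taken between the separate, relaxed molecules of the two sides: that is either member's reaction energy; the four numbers rest on the structures optimised at B3LYP-D3(BJ)/def2-SVP; lower means more negative or less positive, and a lower member is named only where the two differ by more than 1.0 kcal/mol; gas phase and electronic energy are common to the four reaction energies.

For the reaction energy at B3LYP-D3(BJ)/def2-SVP the calculation returns 13.7 kcal/mol for the tert-butyl member and 15.6 kcal/mol for the trifluoromethyl member: a difference of 1.9 kcal/mol, and the tert-butyl member lies lower.

The tert-butyl member has a reaction energy of 5.1 kcal/mol at B3LYP-D3(BJ)/def2-TZVP, the trifluoromethyl member one of 7.4 kcal/mol: a difference of 2.3 kcal/mol, and the tert-butyl member lies lower.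

The trifluoromethyl member's reaction energy less the tert-butyl member's equals the energy of an exchange on paper, in which the trifluoromethyl member's reaction runs forwards and the tert-butyl member's backwards.

The tert-butyl member's reaction energy shifts by -8.6 kcal/mol between B3LYP-D3(BJ)/def2-SVP and B3LYP-D3(BJ)/def2-TZVP; the trifluoromethyl member's shifts by -8.2 kcal/mol; the difference between the two changes by 0.4 kcal/mol, from +1.9 kcal/mol to +2.3 kcal/mol.

From 78 reactions of this class 102 pairs were formed and counted: by size, reaction energies shift by 7.7 kcal/mol in the median and differences change by 0.4 kcal/mol; eight in ten differences change by no more than 0.8 kcal/mol; a lower member can be named at B3LYP-D3(BJ)/def2-SVP in 64 pairs: at B3LYP-D3(BJ)/def2-TZVP the same member is lower in 55, the other in none, and the call is too close in 9; this pair is part of that count.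

Given a further pair from this class, the difference at B3LYP-D3(BJ)/def2-SVP is kept as the estimate at B3LYP-D3(BJ)/def2-TZVP, with 0.8 kcal/mol either way covering eight cases out of ten; the ranking is kept in 55 of 64 ranked pairs; one reaction energy alone shifts by 7.7 kcal/mol in the median, at least double the 0.4 kcal/mol of a difference; the counts compare one setting with the other and give no verdict on either level.

This pair: a change of 0.4 kcal/mol in the difference, within the 0.8 kcal/mol that covers eight pairs in ten; the tert-butyl member stays the lower member, at B3LYP-D3(BJ)/def2-SVP and at B3LYP-D3(BJ)/def2-TZVP.

How often such an estimate holds was counted on some computed cases of the class; for further cases it may hold less often.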